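The question: which bonds change in the step `C/[C:2](C1OCCO1)=[S+:3]\[O-:8].C[CH:4]=[CH2:9]>>C[C@@:2]1(C2OCCO2)[S:3][O:8][CH2:9][C@H:4]1C`, and how high is its barrier?

The bonds change in a ring of five reacting atoms at the saddle point, C2, S3, O8, C9 and C4, and the transition state is exo. Three of these atoms come from `C/[C:2](=[S+:3]\[O-:8])C1OCCO1` and two from `[CH2:9]=[CH:4]C`. In the sulfur compound C2 stands double-bonded to S3, and S3 carries O8 through a single bond, with a formal positive charge on S3 and a formal negative charge on O8. C2 also bears a methyl group and a dioxolane ring, attached through the ring carbon that lies between the two ring oxygens. In propene C4 bears the methyl group and C9 is the methylene end of the double bond. The three-atom unit has C2 and O8 as its ends and the alkene has C4 and C9 as its ends, so a new ring can close across them.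

Two bonds form: C2-C4 joins the substituted carbon of the sulfur compound to the methyl-bearing carbon of propene, and O8-C9 joins the oxygen to the methylene end. C2-S3 drops to a single bond, and C4-C9 drops to a single bond. S3-O8 is drawn single on both sides of the arrow. The product `C[C@@H:4]1[CH2:9][O:8][S:3][C@@:2]1(C)C1OCCO1` is a saturated ring of five atoms, running C2, S3, O8, C9, C4, and the formal charges on S3 and O8 are gone in it. S3 now has two single bonds, one to C2 and one to O8. C2 carries the methyl group, the dioxolane ring, S3 and C4, and C9 stands between C4 and O8. Both C2 and C4 are stereocentres as drawn.

How high is the saddle point between these two structures?

Each number in a solvent rests on single points at the gas-phase geometries, in electronic energy at B3LYP-D3(BJ)/def2-SVP, and is set against the gas phase; the barrier is counted from the complex of the two partners; up to 0.5 kcal/mol counts as about the same. For this exo saddle point the calculation finds a barrier of 22.2 kcal/mol in the gas phase. With the conductor-like model, acetonitrile raises the barrier by 1.0 kcal/mol; toluene raises it by 0.6 kcal/mol. C2 keeps its methyl group and its dioxolane ring throughout the step. With SMD, acetonitrile raises the barrier by 0.7 kcal/mol; toluene raises it by 0.4 kcal/mol: the second counts as about the same as in the gas phase. The conductor-like model and SMD lie within 0.5 kcal/mol of each other in the barrier, for each solvent. Charges are IAO charges. The labelled atoms are C2, S3 and O8 of the sulfur compound and C4 and C9 of propene; at them C2-C4 and O8-C9 form, while C2-S3 and C4-C9 drop to single bonds and S3-O8 is drawn single throughout. At the transition state the labelled atoms bear 0.51 e less charge, signs aside, than at the reactant end of the path. In every 100 steps computed alike whose labelled atoms bear over 0.10 e less charge, signs aside, at the transition state, acetonitrile in the conductor-like model lowers the barrier in 31, raises it in 34 and leaves it about the same in 35: this step belongs to the 34 with the higher barrier; in SMD acetonitrile raises this step's barrier. Oxidised sulfur needs a larger basis than def2-SVP. On the same geometries the more reliable ωB97M-V/def2-TZVP gives this step a gas-phase barrier of 31.1 kcal/mol.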